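Which groups sit on the reacting atoms? Here is the reaction as drawn: `C[C:2](=[CH2:6])[C:5](F)=[CH2:7].c1coc([CH:3]=[O:8])n1>>C[C:2]1=[C:5](F)[CH2:7][C@@H:3](c2ncco2)[O:8][CH2:6]1`. In the diene `[CH2:6]=[C:2](C)[C:5](=[CH2:7])F`, C6 and C7 are the two methylene ends. C2, next to C6, bears a methyl group, and C5, next to C7, bears a fluorine. In the aldehyde `[O:8]=[CH:3]c1ncco1`, C3 is double-bonded to O8 and carries the oxazole ring. C7-C3 and C6-O8 form. C5-C2 rises to a double bond, while C7-C5, C2-C6 and C3-O8 each drop to a single bond. The product `CC1=C(F)C[C@@H](c2ncco2)OC1` holds a six-membered ring.

As drawn, from left to right, this step is a hetero-Diels-Alder reaction of a diene with a heterodienophile.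

What should such a step cost? The forecaster reasoned that an aldehyde would be a reluctant partner for a hydrocarbon diene unless its carbonyl were made electron poor. It expected the oxazole ring to lower the carbonyl's acceptor orbital somewhat, leaving the step feasible yet demanding. The forecaster judged that the methyl group on C2 would help a little and that the fluorine on C5 would pull the other way. And the balance of the reaction? The forecaster reasoned that trading two pi bonds for two sigma bonds should pay strongly. It argued that the strength of the carbonyl pi bond and the lost conjugation with the oxazole ring should take part of that back.

What are the terms of the count? Here the level is ωB97M-V/def2-TZVP//B3LYP-D3(BJ)/def2-SVP in the gas phase, energies are told in electronic energy and a barrier is measured from the separated molecules, save where something else is named. On those terms the calculation gives a barrier of 24.1 kcal/mol above the separated molecules, in electronic energy at ωB97M-V/def2-TZVP//B3LYP-D3(BJ)/def2-SVP in the gas phase. The blind forecast of 27.0 kcal/mol for the barrier in electronic energy above the separated molecules at ωB97M-V/def2-TZVP//B3LYP-D3(BJ)/def2-SVP in the gas phase turned out 2.9 kcal/mol too high.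

Is the starting point beyond question? The two partners can also begin from their complex, and the same saddle point then stands at a barrier of 24.4 kcal/mol above the complex of the two partners, in electronic energy at ωB97M-V/def2-TZVP//B3LYP-D3(BJ)/def2-SVP in the gas phase. Counted from the complex of the two partners the barrier in electronic energy at B3LYP-D3(BJ)/def2-SVP in the gas phase is 2.1 kcal/mol higher than counted from the separated molecules. One caution: in a basis of this size each partner borrows the other's basis functions once the two are close, which lowers the complex and the transition state by a few kcal/mol against the separated molecules (basis-set superposition).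

What happens when the geometries stay and the method changes? With the saddle point and the minima on both sides kept as optimised at B3LYP-D3(BJ)/def2-SVP, the barrier in electronic energy above the separated molecules in the gas phase comes to 18.4 kcal/mol at B3LYP-D3(BJ)/def2-SVP, 22.2 kcal/mol at B3LYP-D3(BJ)/def2-TZVP, 23.0 kcal/mol at M06-2X/6-311+G(d,p), 25.5 kcal/mol at ωB97X-D/def2-TZVP and 24.1 kcal/mol at ωB97M-V/def2-TZVP. Each shift can be taken singly. Set against B3LYP-D3(BJ)/def2-SVP, B3LYP-D3(BJ)/def2-TZVP//B3LYP-D3(BJ)/def2-SVP raises the barrier, counted from the separated molecules, by 3.8 kcal/mol; both barriers are in electronic energy in the gas phase. Next, set against B3LYP-D3(BJ)/def2-SVP, M06-2X/6-311+G(d,p)//B3LYP-D3(BJ)/def2-SVP raises the barrier, counted from the separated molecules, by 4.6 kcal/mol; both barriers are in electronic energy in the gas phase. Then, set against B3LYP-D3(BJ)/def2-SVP, ωB97X-D/def2-TZVP//B3LYP-D3(BJ)/def2-SVP raises the barrier, counted from the separated molecules, by 7.1 kcal/mol; both barriers are in electronic energy in the gas phase.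

Does a surrounding continuum change the count? The barrier, counted from the separated molecules, rises by 1.3 kcal/mol on the way from the gas phase into a conductor-like polarizable continuum model of acetonitrile, at B3LYP-D3(BJ)/def2-SVP, in electronic energy. Beside that, the barrier, counted from the separated molecules, moves by 0.5 kcal/mol on the way from the gas phase into the SMD (solvation model based on density) continuum model of acetonitrile, at B3LYP-D3(BJ)/def2-SVP, in electronic energy: the two values count as about the same. Next, the barrier, counted from the separated molecules, moves by 0.7 kcal/mol on the way from the gas phase into a conductor-like polarizable continuum model of toluene, at B3LYP-D3(BJ)/def2-SVP, in electronic energy: the two values count as about the same. Lastly, the barrier, counted from the separated molecules, moves by 0.3 kcal/mol on the way from the gas phase into the SMD (solvation model based on density) continuum model of toluene, at B3LYP-D3(BJ)/def2-SVP, in electronic energy: the two values count as about the same.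

Where does the step lead? The calculation finds a reaction energy of -28.5 kcal/mol between the separate, relaxed molecules of the two sides, in electronic energy at ωB97M-V/def2-TZVP//B3LYP-D3(BJ)/def2-SVP in the gas phase. The blind forecast of -21.0 kcal/mol for the reaction energy in electronic energy between the separate, relaxed molecules of the two sides at ωB97M-V/def2-TZVP//B3LYP-D3(BJ)/def2-SVP in the gas phase turned out 7.5 kcal/mol too high. The path itself shows a reaction energy of -28.2 kcal/mol between the minima at the two ends of the path, in electronic energy at ωB97M-V/def2-TZVP//B3LYP-D3(BJ)/def2-SVP in the gas phase. The optimisation level has a reaction energy of -25.1 kcal/mol between the minima at the two ends of the path, in electronic energy at B3LYP-D3(BJ)/def2-SVP in the gas phase. The path computed for this step runs through the exo saddle point.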